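`C1CC[CH:5]=[N+:9]([O-:2])C1.CO[C:4]#[C:6]C>>CO[C:4]1=[C:6](C)[C@H:5]2CCCC[N:9]2[O:2]1`

`C1CC[CH:5]=[N+:9]([O-:2])C1.CC[C:4]#[C:6]C>>CC[C:4]1=[C:6](C)[C@@H:5]2CCCC[N:9]2[O:2]1`

One class holds both reactions shown: taken from left to right as drawn, either one is a 1,3-dipolar cycloaddition of a nitrone to an alkyne.

Common to both reactions: the left-hand side holds two separate molecules, the cyclic nitrone and an alkyne, and the right-hand side holds one. The nitrone is a six-membered ring with the C5-N9 double bond in it; N9 carries the positive formal charge and O2, bonded to N9, the negative one. The alkyne has the triple bond C4-C6, with a methyl group on C6. Two bonds are new on the right-hand side: C5-C6 forms and O2-C4 forms. That closes a five-membered ring of O2, C4, C6, C5 and N9, which shares the C5-N9 bond with the six-membered ring. As drawn, no bond is gone altogether. C5-N9 drops to a single bond, C4-C6 is a double bond on the right-hand side, and both formal charges are absent there. The one group changed is the substituent on C4: a methoxy group, bonded through its oxygen, in the methoxy member, and an ethyl group, bonded through its methylene carbon, in the ethyl member. It sits directly on C4 on each side, an atom whose bonds change: an alkyne carbon on the left-hand side and, on the right-hand side, the ring carbon bonded to O2.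

The same structures, those optimised in the gas phase, are used in both media; two reaction energies within 1.0 kcal/mol of each other are too close to call; otherwise the more negative one is named as the lower; only the medium changes; the reaction energies stay electronic and at B3LYP-D3(BJ)/def2-SVP; one definition serves both members: right-hand side less left-hand side, taken between the separate, relaxed molecules of the two sides.

The reaction energies in the gas phase are -56.0 kcal/mol (the methoxy member) and -46.9 kcal/mol (the ethyl member): the methoxy member is lower in reaction energy by 9.1 kcal/mol.

In a conductor-like polarizable continuum model of acetonitrile, -49.4 kcal/mol is computed as the reaction energy of the methoxy member, -40.9 kcal/mol as that of the ethyl member: the methoxy member is lower in reaction energy by 8.5 kcal/mol.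

The difference, the ethyl member's reaction energy less the methoxy member's, is itself a reaction energy: that of a formal exchange, the ethyl member's reaction run forwards and the methoxy member's run backwards.

The step from the gas phase to the conductor-like model of acetonitrile changes the reaction energy of the methoxy member by +6.6 kcal/mol and that of the ethyl member by +6.0 kcal/mol; that takes the difference from +9.1 kcal/mol to +8.5 kcal/mol: a change of 0.6 kcal/mol.

From 461 reactions of this class 482 pairs were formed and counted: a reaction energy shifts by 5.3 kcal/mol in the median, a difference by 0.4 kcal/mol (sizes only); eight in ten differences change by 0.9 kcal/mol at most; a lower member can be named in the gas phase in 315 pairs: in the conductor-like model of acetonitrile the same member is lower in 285, the other in none, and the call is too close in 30; this pair was itself counted for the class.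

If a pair is a new one of this class, the difference in the gas phase serves as the estimate in the conductor-like model of acetonitrile, to within 0.9 kcal/mol eight times out of ten; the ranking is kept in 285 of 315 ranked pairs; a difference changes by 0.4 kcal/mol in the median, a reaction energy on its own shifts by 5.3 kcal/mol: at least twice as much; whether the continuum model is right in itself, these counts do not say.

Held against that rule, this pair's difference changes by 0.6 kcal/mol, within the rule's 0.9 kcal/mol; in the gas phase as in the conductor-like model of acetonitrile, the lower reaction energy belongs to the methoxy member.

How often such an estimate holds was counted on some computed cases of the class; for further cases it may hold less often.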